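The forecaster thought first of a dipole adding across a double bond in a single kinetic event. Before that reasoning is followed, the structures need names: partner A is `N#CC[N:1]=[N+:3]=[N-:2]`, which bears N1, N2 and N3, and partner B is `[CH2:5]=[C:7](C)C#N`, which bears C5 and C7. As drawn, the substituted nitrogen N1 and the terminal nitrogen N2 sit at the two ends of the chain of three nitrogen atoms, with N3 between them. C7 bears a methyl group and a cyano group, and C5 is the methylene end of the alkene. N1-C7 forms and N2-C5 forms, so a ring closes, and the product is `C[C@@]1(C#N)CN=NN1CC#N`.

The forecaster reasoned that the cyano group would leave the alkene poor in electrons. It reasoned that the cyanomethyl group would draw density from N1 too, so that neither molecule should be a strong donor. The forecaster concluded that the barrier should lie in the normal range for additions of this kind. It thought that the methyl group on C7 would make the approach of N1 harder and should push the barrier slightly upward. The forecaster argued that both hindered ends would meet in one of the new bonds, and it expected that bond to remain long while the bond to the unsubstituted carbon would be more advanced. The forecaster judged that both new bonds would still be long at the saddle point and that the ring would be unclosed. It inferred that the saddle point should lie midway along the coordinate, and it assumed that bending the chain of nitrogen atoms would be the main cost.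

The geometry comes before any energy. The optimised saddle point, in which the reacting atoms form a ring of five, has a single imaginary frequency of 407i cm-1. On the side of the substituted nitrogen the structure shows N1-C7 measuring 2.20 Å at the transition state, against N1-C7 measuring 1.48 Å at the product end of the path. The blind forecast of 2.35 Å for N1-C7 at the transition state is 0.15 Å longer than the calculated value and counts as a hit. At the methylene end the calculation finds N2-C5 measuring 2.04 Å, and the same contact appears as N2-C5 measuring 1.47 Å at the product end of the path. For this second distance, the blind forecast of 2.12 Å for N2-C5 at the transition state is 0.08 Å longer than the calculated value and counts as a hit. Set side by side, N2-C5 at the transition state, 2.04 Å, is shorter than N1-C7, 2.20 Å.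

How far the bonding has changed at that geometry is a separate question, and it needs a definition: charges are IAO charges and bond orders are Wiberg bond orders in the IAO basis, at B3LYP-D3(BJ)/def2-SVP. In these terms N1-C7 has covered 30% of the way to its product bond order at the transition state, and N2-C5 has covered 43% of the way to its product bond order. On average the two forming bonds stand at 36% of their change in bond order. The bonds that only change their order can be read in the same terms: the computed structure has C7-C5 with a bond order of 1.45 and N1-N3 with a bond order of 1.42. As to the course of the path, along the path the bonds change in one stage. On the place of the saddle point along that path, the blind forecast that the transition state would be central does not hold: the saddle point is early.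

The energies remain, and they need a convention: unless something else is named, an energy here is an electronic energy at ωB97M-V/def2-TZVP on geometries from B3LYP-D3(BJ)/def2-SVP in the gas phase, and a barrier is counted from the complex of the two partners. The cost of bringing each molecule into its shape at the saddle point can be stated for the two separately, and the electronic distortion energy of partner B at B3LYP-D3(BJ)/def2-SVP in the gas phase, 8.5 kcal/mol, is smaller than that of partner A, 24.5 kcal/mol. Product formation is described by a -20.5 kcal/mol reaction energy in electronic energy between the minima at the two ends of the path at ωB97M-V/def2-TZVP//B3LYP-D3(BJ)/def2-SVP in the gas phase. The climb from the complex was evaluated with several functionals on one set of geometries: with the saddle point and the minima on both sides kept as optimised at B3LYP-D3(BJ)/def2-SVP, the barrier in electronic energy above the complex of the two partners in the gas phase comes to 22.9 kcal/mol at B3LYP-D3(BJ)/def2-SVP, 24.1 kcal/mol at B3LYP/6-31G(d), 26.4 kcal/mol at ωB97X-D/6-311+G(d,p), 25.9 kcal/mol at ωB97X-D/def2-SVP and 27.0 kcal/mol at ωB97M-V/def2-TZVP. The blind forecast of 21.0 kcal/mol for the barrier in electronic energy above the complex of the two partners at ωB97M-V/def2-TZVP//B3LYP-D3(BJ)/def2-SVP in the gas phase lies 6.0 kcal/mol under the calculated value.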